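Two groups stand on the reacting atoms in `N#C[C:6]1=[C:4](c2c(F)c(F)c(F)c(F)c2F)[C@@H:9]2O[C@H:2]1[CH:3]=[CH:5]2>>N#C[C:6]#[C:4]c1c(F)c(F)c(F)c(F)c1F.o1[cH:9][cH:5][cH:3][cH:2]1`: a cyano group on C6 and a pentafluorophenyl group on C4, the two carbons of the substituted double bond. The step drawn here, read from left to right, is a retro-Diels-Alder loss of an alkyne from a 7-oxanorbornadiene to a furan.

The reactant `N#C[C:6]1=[C:4](c2c(F)c(F)c(F)c(F)c2F)[C@H:9]2[CH:5]=[CH:3][C@@H:2]1O2` is a bridged bicycle with C2 and C9 as its bridgeheads. Each of these two carbons bears one hydrogen and the bridging oxygen. C2 is also bonded to C6 and C3, and C9 to C4 and C5. The bridgeheads are thus linked three ways: through the oxygen, through the substituted pair C6 and C4, and through the pair C3 and C5, which share the second double bond and bear one hydrogen each. The six carbons make up a six-membered ring, and the oxygen spans it, closing two five-membered rings that share that atom. The pentafluorophenyl group is a benzene ring with fluorine on five of its carbons, bonded through the sixth to C4. C4 and C6 bear no hydrogen.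

Two bonds break, C9-C4 and C2-C6, each joining a bridgehead to a substituted carbon. The drawing shows no bond forming between atoms that were previously unbonded. C6-C4 rises to a triple bond in the alkyne `N#C[C:6]#[C:4]c1c(F)c(F)c(F)c(F)c1F`, which keeps the cyano group on C6 and the pentafluorophenyl group on C4. In the furan `[cH:3]1[cH:5][cH:9]o[cH:2]1`, C9-C5 and C3-C2 each rise to a double bond, C5-C3 drops to a single bond, and the oxygen remains bonded to C2 and C9 in a five-membered ring.

Barriers from the reactant at its lowest located minimum, in electronic energy, in the gas phase, on geometries optimised at B3LYP-D3(BJ)/def2-SVP. From B3LYP-D3(BJ)/def2-SVP to ωB97M-V/def2-TZVP this step's barrier goes from 31.3 kcal/mol to 38.8 kcal/mol: by +7.5 kcal/mol. Eight of ten of the 153 steps of its class computed alike show a move between +3.9 kcal/mol and +7.1 kcal/mol, with a median of +5.4 kcal/mol: this step lies over the upper end of that span. For a next step of this class computed alike: add the class's median to the barrier at B3LYP-D3(BJ)/def2-SVP and allow for 1.7 kcal/mol: so near the sum came to the barrier at ωB97M-V/def2-TZVP in eight of ten or more of these steps. This step's own sum, 36.7 kcal/mol, misses its barrier at ωB97M-V/def2-TZVP by 2.1 kcal/mol: more than the allowance.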